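`CO[B:6](OC)[C@H:5]1[CH:2]=[CH:1][CH:3]=[C:7]1c1ccncc1>>CO[B:6](OC)[C@@:7]1(c2ccncc2)[CH:5]=[CH:2][CH:1]=[CH:3]1`

`CC[C:7]1=[CH:3][CH:1]=[CH:2][C@@H:5]1[B:6](OC)OC>>CC[C@@:7]1([B:6](OC)OC)[CH:3]=[CH:1][CH:2]=[CH:5]1`

Read from left to right, both reactions drawn here are of one class: each is a [1,5]-sigmatropic shift of a boryl group around a cyclopentadiene ring.

The two structures differ in one group: the substituent on C7 is 4-pyridyl in the 4-pyridyl member and ethyl in the ethyl member. The rest of each drawing is common to both. Each reactant is a cyclopentadiene, a ring of five carbons. C5 is the saturated ring carbon of the reactant, bearing one hydrogen and a dimethoxyboryl group, in which boron B6 carries two methoxy groups. The ring double bonds are drawn between C1 and C2 and between C3 and C7, and C7 is bonded directly to C5.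

In both reactions, B6-C7 forms and B6-C5 breaks. In the same step, C5-C2 rises to a double bond and C3-C1 rises to a double bond; C7-C3 drops to a single bond and C1-C2 drops to a single bond.

The 4-pyridyl group is a pyridine ring, six atoms with one nitrogen, attached through the carbon opposite that nitrogen. The ethyl group is a chain of two carbons, attached through its methylene end. The changed group is bonded directly to C7, the atom at which the new bond to boron forms, and it stands one atom along from C5, where the bond to boron breaks.

Each product is again a cyclopentadiene, now with C7 as the saturated ring carbon, bearing the dimethoxyboryl group and the changed group, while C5 keeps its hydrogen.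

Gaps of 1.0 kcal/mol or less are left uncalled; each structure is the one optimised in the gas phase, with the solvent model added by a single-point calculation; electronic energy and the level B3LYP-D3(BJ)/def2-SVP apply to every barrier here; either member's barrier starts from the reactant at its lowest located minimum.

In the gas phase, the 4-pyridyl member has a barrier of 21.9 kcal/mol and the ethyl member one of 20.6 kcal/mol; the gap is 1.3 kcal/mol, and the lower barrier is the ethyl member's.

For the 4-pyridyl member the barrier in a conductor-like polarizable continuum model of acetonitrile is 21.1 kcal/mol, for the ethyl member it is 19.1 kcal/mol; the ethyl member's is the lower by 2.0 kcal/mol.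

Going from the gas phase to the conductor-like model of acetonitrile, the barrier of the 4-pyridyl member moves by -0.8 kcal/mol, that of the ethyl member by -1.5 kcal/mol; taken as the ethyl member's barrier less the 4-pyridyl member's, the gap is -1.3 kcal/mol in the gas phase and -2.0 kcal/mol in the conductor-like model of acetonitrile, a move of 0.7 kcal/mol.

Over 71 counted pairs, made of 53 reactions of this class, 0.1 kcal/mol is the median size of a barrier's move and 0.2 kcal/mol that of a gap's; eight of ten gaps move by 0.9 kcal/mol or less; 45 of the pairs have a gap that is called in the gas phase: in the conductor-like model of acetonitrile the order is kept in 30 of these, turned round in none and too close to call in 15; the count takes in this pair too.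

With a further pair of the class in view, the gap in the conductor-like model of acetonitrile is estimated as the gap in the gas phase, plus or minus 0.9 kcal/mol in eight cases of ten; a single barrier moves no further here than a gap: 0.1 kcal/mol in the median against 0.2 kcal/mol; these numbers are on the change of medium alone, not on how true the continuum model is.

This pair's gap moves by 0.7 kcal/mol, within the allowance of 0.9 kcal/mol; the ethyl member has the lower barrier in the gas phase and in the conductor-like model of acetonitrile alike: the order holds.

How often such an estimate holds was counted on some computed cases of the class; for further cases it may hold less often.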